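`O=C[C@@H]1[C@@H](c2ccco2)[C@H:6]2[CH:5]=[CH:2][C@@H:7]1[C:8](=O)[O:4]2>>O=[C:8]=[O:4].O=C[C@@H]1[C@@H](c2ccco2)[CH:6]=[CH:5][CH:2]=[CH:7]1`

`CC[C@H]1[C@H](C=O)[C@@H:7]2[C:8](=O)[O:4][C@H:6]1[CH:5]=[CH:2]2>>O=[C:8]=[O:4].CC[C@H]1[C@H](C=O)[CH:7]=[CH:2][CH:5]=[CH:6]1`

One class holds both reactions shown: taken from left to right as drawn, either one is a retro-Diels-Alder loss of carbon dioxide from the bicyclic adduct of a 2-pyrone and an alkene.

The 2-furyl member and the ethyl member share one skeleton on the left-hand side: a six-membered carbocycle with one carbon-carbon double bond, spanned by a two-atom ester bridge, with a formyl group on a ring carbon. The bridge consists of the carbonyl carbon C8 and the ring oxygen O4; C8 is bonded to C7 and O4 to C6. C2 and C5 are the doubly bonded pair, with C2 joined to C7 and C5 joined to C6. The carbon bearing the formyl group is bonded to C7. The right-hand side of each reaction holds two molecules: carbon dioxide, which contains C8 and O4, and a substituted cyclohexadiene. C7-C8 breaks, and C6-O4 breaks. C2-C5 drops to a single bond. C7-C2 rises to a double bond, C5-C6 rises to a double bond, and O4-C8 rises to a double bond. The one group changed is the substituent on the ring carbon bonded to C6: a 2-furyl group in the 2-furyl member, an ethyl group in the ethyl member. On the left-hand side that group stands next to C6, an atom whose bonds change; on the right-hand side it stands on the same ring carbon, next to the C5-C6 double bond.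

A difference of 1.0 kcal/mol or less is too close to call; above that, the lower reaction energy is the more negative or less positive one; for both members the reaction energy is taken between the separate, relaxed molecules of the two sides, right-hand side less left-hand side; at neither level is a structure relaxed again: reactants and products stand as optimised at B3LYP-D3(BJ)/def2-SVP; only the level changes; the reaction energies stay electronic and in the gas phase.

At B3LYP-D3(BJ)/def2-SVP the 2-furyl member shows a reaction energy of -3.8 kcal/mol, the ethyl member one of -3.2 kcal/mol: too close to call, the difference being 0.6 kcal/mol.

At ωB97M-V/def2-TZVP the reaction energy of the 2-furyl member is -3.1 kcal/mol and that of the ethyl member -1.7 kcal/mol; the 2-furyl member's reaction energy is the lower of the two, by 1.4 kcal/mol.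

On paper, the ethyl member's reaction forwards and the 2-furyl member's backwards add up to an exchange, whose energy is the ethyl member's reaction energy less the 2-furyl member's.

The 2-furyl member's reaction energy shifts by +0.7 kcal/mol between B3LYP-D3(BJ)/def2-SVP and ωB97M-V/def2-TZVP; the ethyl member's shifts by +1.5 kcal/mol; that takes the difference from +0.6 kcal/mol to +1.4 kcal/mol: a change of 0.8 kcal/mol.

From 117 reactions of this class 115 pairs were formed and counted: a pair's difference changes by a median of 0.4 kcal/mol, against 1.4 kcal/mol for a reaction energy alone, both as sizes; in eight pairs out of ten the change is 0.7 kcal/mol or less; a lower member can be named at B3LYP-D3(BJ)/def2-SVP in 53 pairs: at ωB97M-V/def2-TZVP the same member is lower in 46, the other in none, and the call is too close in 7; this pair is one of the pairs counted for the class.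

If a further pair from the class is to be judged, the difference at B3LYP-D3(BJ)/def2-SVP is kept as the estimate at ωB97M-V/def2-TZVP, with 0.7 kcal/mol either way covering eight cases out of ten; the lower member stays the lower in 46 of 53 pairs that can be ranked; single reaction energies are shifted at least twice as much, 1.4 kcal/mol against 0.4 kcal/mol in the median; what is measured is the change of level, not the error of either level.

Held against that rule, this pair's difference changes by 0.8 kcal/mol, outside the rule's 0.7 kcal/mol; at B3LYP-D3(BJ)/def2-SVP no lower member can be named, while at ωB97M-V/def2-TZVP the 2-furyl member lies lower.

How often such an estimate holds was counted on some computed cases of the class; for further cases it may hold less often.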